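Look at the two reactants in front of you, `[CH:1]1=[CH:7][C@H:9](Cc2ccccc2)[CH2:8]1` and `C[Si](C)(C)C[C@H:9]1[CH:7]=[CH:1][CH2:8]1`. Each is a four-membered ring with one double bond. In both, C7 and C1 carry that double bond, C8 is a ring methylene, and C9 is the ring carbon that bears the group. What happens to these atoms? C9-C8 breaks, C9-C7 rises to a double bond, C1-C8 rises to a double bond, and C7-C1 drops to a single bond. The rings open to the dienes `[CH2:8]=[CH:1]/[CH:7]=[CH:9]/Cc1ccccc1` and `[CH2:8]=[CH:1]/[CH:7]=[CH:9]/C[Si](C)(C)C`. You can see, then, that the group stands on an atom that loses a bond. What differs between the two? Both groups attach to C9 through a methylene. That methylene carries a phenyl ring in the benzyl member and a trimethylsilyl group in the (trimethylsilyl)methyl member.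

What would you guess from the drawings alone? The forecaster reasoned that neither group could conjugate directly with C9. It concluded that any electronic influence would have to pass through the methylene. The forecaster thought a carbon-silicon bond would be the better donor toward the developing centre at C9. It expected the phenyl ring to offer only a small gain through space. The forecaster assumed that the reactants would feel neither group much. It expected the (trimethylsilyl)methyl member to have the lower barrier, and it also guessed a size for the gap.

Now to the energies: barriers are counted from the reactant at its lowest located minimum; unless something else is named they are given in electronic energy, in the gas phase, at ωB97M-V/def2-TZVP//B3LYP-D3(BJ)/def2-SVP. The blind forecast that the (trimethylsilyl)methyl member would have the lower barrier holds: the barrier in electronic energy above the reactant at its lowest located minimum at ωB97M-V/def2-TZVP//B3LYP-D3(BJ)/def2-SVP in the gas phase for the benzyl member, 35.7 kcal/mol, is higher than that for the (trimethylsilyl)methyl member, 32.9 kcal/mol. On the size of the gap: the blind forecast of 1.2 kcal/mol for the gap by which the (trimethylsilyl)methyl member would lie below the other, both barriers taken in electronic energy above the reactant at its lowest located minimum at ωB97M-V/def2-TZVP//B3LYP-D3(BJ)/def2-SVP in the gas phase, came out 1.6 kcal/mol too small, which counts as a hit. Side by side, the barrier in electronic energy above the reactant at its lowest located minimum at ωB97M-V/def2-TZVP//B3LYP-D3(BJ)/def2-SVP in the gas phase of the (trimethylsilyl)methyl member lies 2.8 kcal/mol below that of the benzyl member.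

What do you find at the two transition states? The charges are IAO charges and the bond orders are of Wiberg's kind, in the IAO basis, at B3LYP-D3(BJ)/def2-SVP. Begin with the bond that breaks: how long is C9-C8 there, and what charges stand on its two carbons? The two members are about the same in the C9-C8 distance, the charge on C9 and the charge on C8, all at the transition state. Where on the path does each saddle point stand? The transition state is central in both members.

And where does the step end? The reaction energy in electronic energy between the separate, relaxed molecules of the two sides at ωB97M-V/def2-TZVP//B3LYP-D3(BJ)/def2-SVP in the gas phase for the (trimethylsilyl)methyl member, -12.1 kcal/mol, is lower than that for the benzyl member, -9.8 kcal/mol. Finally, back to the barriers: the barrier in electronic energy above the reactant at its lowest located minimum at B3LYP-D3(BJ)/def2-SVP in the gas phase for the benzyl member, 33.4 kcal/mol, is higher than that for the (trimethylsilyl)methyl member, 30.3 kcal/mol.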